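Two bonds have to be made in `[CH2:4]=[NH+:6][CH2-:8].COC(OC)[C:2](C)=[CH2:3]>>COC(OC)[C@@:2]1(C)[CH2:8][NH:6][CH2:4][CH2:3]1`: C4-C3 and C8-C2. As drawn, no bond breaks, while C4-N6 drops to a single bond and C3-C2 drops to a single bond. N6-C8 is drawn single on both sides of the arrow.

As drawn, from left to right, this step is a 1,3-dipolar cycloaddition of an azomethine ylide to an alkene.

In the azomethine ylide, N6 carries one hydrogen and stands between the carbons C4 and C8. C4 is double-bonded to N6, the formal positive charge sits on N6, and the formal negative charge sits on C8. C4 and C8 each carry two hydrogens. In the alkene, C3 is a methylene end, and C2 has no hydrogen: it carries a methyl group and a carbon with two methoxy groups. The drawing joins C4 to C3 and C8 to C2. The product is a five-membered ring that holds N6 and C2. N6 is neutral there and still carries one hydrogen, and the drawn product has one stereocentre, at C2.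

Two conventions come in before any number. For the energies, the level is B3LYP-D3(BJ)/def2-SVP in the gas phase, the energies are given in electronic energy and a barrier is counted from the complex of the two partners, unless something else is named. For the progress of a bond, bond orders are Wiberg bond orders in the IAO basis.

Now the path can be followed from the reactant end. The path runs in one stage. The transition state computed here is the exo one, with the methyl group on C2 as the reference, and the reacting atoms form a ring of five atoms. Where on the path does this transition state lie? The transition state is reached at 38% of the stretch of the path in which the bonds change.

The atoms to look at there are the pair C4 and C3 and the pair C8 and C2. The point at 38% of the stretch of the path in which the bonds change has an electronic energy at B3LYP-D3(BJ)/def2-SVP in the gas phase of 6.1 kcal/mol above the complex of the two partners, with 2.56 Å for C4-C3 (bond order 0.22), 2.51 Å for C8-C2 (0.20).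

How high does this saddle point stand? The calculation gives a barrier of 6.1 kcal/mol at B3LYP-D3(BJ)/def2-SVP in the gas phase, in electronic energy, above the complex of the two partners. Beside it stands a barrier of 6.2 kcal/mol at ωB97M-V/def2-TZVP//B3LYP-D3(BJ)/def2-SVP in the gas phase, in electronic energy, above the complex of the two partners.

How far have the forming bonds come in their bond orders at this saddle point? At the transition state the two forming bonds stand, on average, at 22% of their change in bond order; under 40% counts as early and over 60% as late, so it is early; the per cent of the stretch measures something else, the place on the way.

Do C4-C3 and C8-C2 change together, or does one run ahead of the other? Along the path C4-C3 and C8-C2 change together.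

And what do the two bonds show at the transition state itself? At the transition state, C4-C3 and C8-C2 are about equally far along.

Where along the stretch does each of the two reach the middle of its change? C4-C3 has made half of its change by 57% of the stretch of the path in which the bonds change, and C8-C2 has made half of its change by 59% of that stretch.

Now look again at C4-C3 and C8-C2, on the product side of the transition state. The point at 99% of the stretch of the path in which the bonds change has an electronic energy at B3LYP-D3(BJ)/def2-SVP in the gas phase of 47.3 kcal/mol below the complex of the two partners, with 1.71 Å for C4-C3 (bond order 0.94), 1.71 Å for C8-C2 (0.89).

The point at 99% of that stretch is not the path's end: its energy stands 10.4 kcal/mol above the minimum at the product end of the path. The step has a reaction energy of -57.7 kcal/mol at B3LYP-D3(BJ)/def2-SVP in the gas phase, in electronic energy, between the minima at the two ends of the path. For steps of this kind the more reliable ωB97M-V/def2-TZVP puts the reaction energy about 9 kcal/mol lower than B3LYP-D3(BJ)/def2-SVP does, which would make it about -67 kcal/mol for this step.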